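An acetoxy group sits on one alkene carbon, and an azide chain sits on the methylene carbon next to the other alkene carbon: `CC(=O)O/[CH:2]=[CH:7]\[CH2:5][N:1]=[N+:8]=[N-:9]>>CC(=O)O[C@H:2]([CH:7]=[CH2:5])[N:9]=[N+:8]=[N-:1]`. The step drawn here, read from left to right, is a [3,3]-sigmatropic shift of an allylic azide (Winstein rearrangement). In the reactant, C2 carries the acetoxy oxygen and one hydrogen and is double-bonded to C7. C7 carries one hydrogen and is joined to C5, a methylene carbon that holds N1 of the azide chain N1, N8, N9. The acetoxy group and C5 stand on the same side of that double bond as drawn. In the product, C2 is a stereocentre with four different groups: hydrogen, the acetoxy oxygen, N9 and a vinyl group made of C7 and C5. The new bond N9-C2 forms at the carbon that bears the acetoxy oxygen, and N1-C5 breaks at the methylene carbon. C7-C2 drops to a single bond, and C5-C7 rises to a double bond, leaving C5 as a terminal methylene. The negative formal charge of the azide stands on N9 in the reactant and on N1 in the product. The structures are the gas-phase ones throughout, and a solvent model is laid on them in single-point calculations; one level serves throughout, B3LYP-D3(BJ)/def2-SVP, and the energies are electronic; every barrier is taken from the reactant at its lowest located minimum. This step's barrier stands at 25.5 kcal/mol in the gas phase and at 23.3 kcal/mol in a conductor-like polarizable continuum model of acetonitrile: the change of medium shifts the barrier by -2.2 kcal/mol. Looking at all 140 counted steps of this class, the barrier shifts by a median of -1.7 kcal/mol, in eight of ten steps by -2.6 kcal/mol to -0.7 kcal/mol; this step, itself counted, lies within that span. With a further step of the class in view, its barrier in the gas phase less 1.7 kcal/mol stands for the one in the conductor-like model of acetonitrile, the margin being 1.0 kcal/mol (so far does the span reach from its median); what the margin covers is the shift's spread among the counted steps, not a model's error; the margin of this class is larger than half of its median shift (1.0 kcal/mol against 1.7 kcal/mol): in eight of ten counted steps the barrier shifts the same way, by -2.6 kcal/mol at one end and -0.7 kcal/mol at the other. With this step's own numbers the rule reads 25.5 kcal/mol less 1.7 kcal/mol, or 23.8 kcal/mol; the calculation in the conductor-like model of acetonitrile gives 23.3 kcal/mol, and that leaves 0.5 kcal/mol, inside the margin; without the 1.7 kcal/mol of the rule the gap is 2.2 kcal/mol.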